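`COC(=O)Oc1cnc[c:1]([N:2]=[N+:7]=[N-:9])[n:4]1`

Question: what is the barrier of the ring closure below, and on what does its number depend?

The azide group sits on C1. Next to C1 in the six-membered ring stands the ring nitrogen N4, whose other neighbour is the ring carbon carrying the methyl carbonate group. The reaction as drawn is `COC(=O)Oc1cnc[c:1]([N:2]=[N+:7]=[N-:9])[n:4]1>>COC(=O)Oc1cnc[c:1]2[n:2][n:7][n:9][n:4]12`. As drawn, from left to right, this step is an azide-tetrazole ring closure. The bond that forms is N4-N9, between the ring nitrogen and the terminal nitrogen of the azide group, so a five-membered ring closes over C1, N2, N7, N9 and N4, fused to the six-membered ring. Two questions stay open. How high is the saddle point between the two ends of the path? And how does that number depend on the kind of energy and on the point from which it is counted?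

What follows is electronic energy at ωB97M-V/def2-TZVP on geometries from B3LYP-D3(BJ)/def2-SVP in the gas phase, with each barrier counted from the reactant at its lowest located minimum, wherever nothing else is named. On that footing, the closure has a 24.5 kcal/mol barrier above the reactant at its lowest located minimum, in electronic energy at ωB97M-V/def2-TZVP//B3LYP-D3(BJ)/def2-SVP in the gas phase.

Now the kinds of energy, one after the other. With zero-point energy taken in, the closure has a 23.9 kcal/mol barrier above the reactant at its lowest located minimum, in electronic energy with zero-point energy at ωB97M-V/def2-TZVP//B3LYP-D3(BJ)/def2-SVP in the gas phase. Enthalpy is the next kind. The enthalpy of activation is the difference in enthalpy between the transition state and the reactant at a given temperature, each with its vibrational, rotational and translational heat terms and its pressure-volume term. In this kind, the closure has a 23.2 kcal/mol barrier above the reactant at its lowest located minimum, in enthalpy at ωB97M-V/def2-TZVP//B3LYP-D3(BJ)/def2-SVP in the gas phase. At B3LYP-D3(BJ)/def2-SVP in the gas phase, enthalpy in place of electronic energy lowers the barrier, counted from the reactant at its lowest located minimum, by 1.3 kcal/mol.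

Free energy comes next, and there the closure has a 25.1 kcal/mol barrier above the reactant at its lowest located minimum, in free energy (harmonic, 1 atm) at ωB97M-V/def2-TZVP//B3LYP-D3(BJ)/def2-SVP in the gas phase. At B3LYP-D3(BJ)/def2-SVP in the gas phase, free energy (harmonic, 1 atm) in place of electronic energy moves the barrier, counted from the reactant at its lowest located minimum, by 0.6 kcal/mol: the two values count as about the same. The treatment of the low modes is the next thing to vary, and it gives a 24.8 kcal/mol barrier above the reactant at its lowest located minimum, in free energy (low modes after Grimme, 1 atm) at ωB97M-V/def2-TZVP//B3LYP-D3(BJ)/def2-SVP in the gas phase. The standard state remains. With the harmonic treatment, the closure has a 25.1 kcal/mol barrier above the reactant at its lowest located minimum, in free energy (harmonic, 1 M) at ωB97M-V/def2-TZVP//B3LYP-D3(BJ)/def2-SVP in the gas phase. With the low modes treated as before, it has a 24.8 kcal/mol barrier above the reactant at its lowest located minimum, in free energy (low modes after Grimme, 1 M) at ωB97M-V/def2-TZVP//B3LYP-D3(BJ)/def2-SVP in the gas phase.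

From where is the barrier counted? The path offers a starting point of its own, and from there the closure has a 23.3 kcal/mol barrier above the minimum at the reactant end of the path, in electronic energy at ωB97M-V/def2-TZVP//B3LYP-D3(BJ)/def2-SVP in the gas phase.

Where does the step lead? The closure has a reaction energy of 2.5 kcal/mol between the minima at the two ends of the path, in electronic energy at ωB97M-V/def2-TZVP//B3LYP-D3(BJ)/def2-SVP in the gas phase. The step shows a reaction energy of 7.8 kcal/mol between the minima at the two ends of the path, in electronic energy at B3LYP-D3(BJ)/def2-SVP in the gas phase.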